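Groups at the reacting atoms, straight off the drawings. In `c1ccc([C:6]([CH:4]=[C:3]=[O:7])=[O:8])cc1` a phenyl ring sits on C6, the carbon of the ketone carbonyl, whose oxygen is O8. Next to C6 stands C4, which carries one hydrogen. C4 is double-bonded to C3, the ketene carbon, and C3 is double-bonded to O7. In `CS[C:10]#[CH:9]` the triple bond runs between C10 and C9: C10 carries a methylthio group through its sulfur, and C9 carries one hydrogen. The two alkyne carbons are therefore distinct ends, one with a sulfur neighbour and one with a hydrogen.

The reaction as drawn is `c1ccc([C:6]([CH:4]=[C:3]=[O:7])=[O:8])cc1.CS[C:10]#[CH:9]>>CS[c:10]1[o:8][c:6](-c2ccccc2)[cH:4][c:3](=[O:7])[cH:9]1`.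

As drawn, from left to right, this step is a [4+2] cycloaddition of an alpha-oxoketene with an alkyne to a 4H-pyran-4-one.

The ketone oxygen O8 and the ketene carbon C3 are the ends of the chain that reacts. O8-C10 forms, a new bond from that oxygen to the sulfur-bearing alkyne carbon. C3-C9 forms, a new bond from the ketene carbon to the hydrogen-bearing alkyne carbon. The chain O8, C6, C4, C3 supplies four atoms, and the alkyne supplies C10 and C9. Within the chain, O8-C6 drops to a single bond, C6-C4 rises to a double bond, and C4-C3 drops to a single bond. C10-C9 is left as a double bond in place of the triple bond.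

What is new in `CS[c:10]1[o:8][c:6](-c2ccccc2)[cH:4][c:3](=[O:7])[cH:9]1` is a six-membered ring with O8 as its ring oxygen. C10 now bears O8 and the methylthio group side by side, and C3 bears its carbonyl oxygen O7 and the new link to C9.

Barriers from the separated molecules, in electronic energy, in the gas phase, on geometries optimised at B3LYP-D3(BJ)/def2-SVP.

This step's barrier reads 13.1 kcal/mol at M06-2X/def2-TZVP and 13.2 kcal/mol at ωB97M-V/def2-TZVP, a move by +0.1 kcal/mol.

Among the 47 steps of its class computed alike the median move is -0.8 kcal/mol; between -1.6 kcal/mol and -0.2 kcal/mol lie eight of ten: this step lies over the upper end of that span.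

A next step of this class computed alike: its barrier at M06-2X/def2-TZVP plus the class's median, give or take 0.8 kcal/mol, is what to expect at ωB97M-V/def2-TZVP: it held in eight of ten or more of these steps.

Tried on this step: 12.3 kcal/mol expected, 13.2 kcal/mol found at ωB97M-V/def2-TZVP: off by 0.9 kcal/mol, outside the allowance.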